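`CO[c:5]1o[cH:7][cH:2][cH:3]1.c1cc(C[CH:1]=[O:4])co1`

I begin with the ring of six atoms in which the bonds change: C5, C3, C2 and C7 of `CO[c:5]1o[cH:7][cH:2][cH:3]1`, C1 and O4 of `c1cc(C[CH:1]=[O:4])co1`. Drawn whole, the 3-furyl reaction is `CO[c:5]1o[cH:7][cH:2][cH:3]1.c1cc(C[CH:1]=[O:4])co1>>CO[C@@:5]12O[C@@H:7]([CH:2]=[CH:3]1)[O:4][C@@H:1]2Cc1ccoc1`. I read it off atom by atom. C5-C1 forms. C7-O4 forms. Those are the two new bonds, and they close the ring. C1-O4 drops to a single bond. C5-C3 and C2-C7 drop to single bonds. C3-C2 rises to a double bond. The ring oxygen stays on C5 and C7 and ends up as a bridge in `CO[C@@:5]12[CH:3]=[CH:2][C@@H:7]([O:4][C@@H:1]1Cc1ccoc1)O2`. C5 keeps its methoxy group.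

Now the one change. The 3-furyl group stands on the methylene carbon bound to C1. In the isopropoxy member the partner of `COc1ccco1` is `CC(C)OC[CH:1]=[O:4]`, with the isopropoxy group on that same methylene carbon, attached through its oxygen. Nothing else differs. Neither group sits on an atom that gains a bond. Each is attached to the neighbour of C1, outside the ring of six.

What does this do to the barrier? Which of the two new bonds has come further at the transition state? What charge does C1 carry there? I leave these open and take them in turn.

I need the barrier now. The setting, unless another is named: electronic energy, ωB97M-V/def2-TZVP//B3LYP-D3(BJ)/def2-SVP, the gas phase, with a barrier measured from the separated molecules. In the calculation, from the 3-furyl member to the isopropoxy member the barrier in electronic energy above the separated molecules at ωB97M-V/def2-TZVP//B3LYP-D3(BJ)/def2-SVP in the gas phase goes up by 1.6 kcal/mol, from 24.9 kcal/mol to 26.5 kcal/mol.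

I note that and turn to the transition states. The bond orders are of Wiberg's kind, in the IAO basis and the charges are IAO charges, at B3LYP-D3(BJ)/def2-SVP. C1 carries the methylene with the changed group. I take the bond at C1 now, C5-C1, and set it beside C7-O4. How do the two stand in the 3-furyl member? C5-C1 is further along than C7-O4 at the transition state of the 3-furyl member. How evenly do the two new bonds change in each member? The synchronicity at the transition state of the 3-furyl member, 0.76, is smaller than that at the transition state of the isopropoxy member, 0.84. Where on the path do the saddle points stand? The transition state is central in both members. I check the mean progress and the other reacting atoms next. The two members are about the same in the mean share of their change in bond order that the two forming bonds have made, the charge on C5, the charge on C7 and the charge on O4, all at the transition state.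

Where does the step end? The calculation has it that the reaction energy in electronic energy between the separate, relaxed molecules of the two sides at ωB97M-V/def2-TZVP//B3LYP-D3(BJ)/def2-SVP in the gas phase for the 3-furyl member, -2.3 kcal/mol, and that for the isopropoxy member, -2.8 kcal/mol, are about the same. I take one more look at the pair of barriers, with the method of the geometries. The barrier in electronic energy above the separated molecules at B3LYP-D3(BJ)/def2-SVP in the gas phase for the 3-furyl member, 22.4 kcal/mol, and that for the isopropoxy member, 23.3 kcal/mol, are about the same.

One atom remains, the one that carries the methylene. The charge on C1 at the transition state of the 3-furyl member, 0.14 e, is more positive than that at the transition state of the isopropoxy member, 0.09 e. Does the charge on C1 go along with the barrier here?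

In this pair the lower barrier in electronic energy above the separated molecules at ωB97M-V/def2-TZVP//B3LYP-D3(BJ)/def2-SVP in the gas phase goes with the more positive charge on C1 at the transition state.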